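In `C[C:9]#[N+:4][S-:6].C[C:3](C)=[CH:5]C=O>>C[C:9]1=[N:4][S:6][C:3](C)(C)[C@H:5]1C=O`, two bonds have to be made, C9-C5 and S6-C3, and none has to be broken. C5-C3 drops to a single bond. C9-N4 is drawn as a triple bond on the left and as a double bond on the right. On the left, S6 carries a formal negative charge and N4 a formal positive charge; on the right, both atoms are neutral. C9 bears a methyl group, C3 bears two methyl groups, and C5 bears a hydrogen and the aldehyde group. The product holds a five-membered ring made of C9, N4, S6, C3 and C5. The step drawn here, read from left to right, is a 1,3-dipolar cycloaddition of a nitrile sulfide to an alkene.

The saddle point and the minima on both sides were optimised at B3LYP-D3(BJ)/def2-SVP in the gas phase, and every other level named below is a single point on those geometries. How high is the barrier of this step? And how far does that number differ from one level to the next? The level is B3LYP-D3(BJ)/def2-SVP in the gas phase and the energies are given in electronic energy, unless something else is named; a barrier is counted from the separated molecules. The calculation assigns the step a barrier of 2.8 kcal/mol in electronic energy above the separated molecules at B3LYP-D3(BJ)/def2-SVP in the gas phase.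

The first single point yields a barrier of 1.5 kcal/mol in electronic energy above the separated molecules at PBE0-D3(BJ)/def2-SVP//B3LYP-D3(BJ)/def2-SVP in the gas phase. The complex of the two partners offers a second starting point, and from there the step has a barrier of 12.3 kcal/mol in electronic energy above the complex of the two partners at PBE0-D3(BJ)/def2-SVP//B3LYP-D3(BJ)/def2-SVP in the gas phase. One caution: in a basis of this size each partner borrows the other's basis functions once the two are close, which lowers the complex and the transition state by a few kcal/mol against the separated molecules (basis-set superposition). The next single point keeps the basis set and brings a barrier of 6.9 kcal/mol in electronic energy above the separated molecules at ωB97X-D/def2-SVP//B3LYP-D3(BJ)/def2-SVP in the gas phase. The last one uses another basis set as well, and it yields a barrier of 6.4 kcal/mol in electronic energy above the separated molecules at M06-2X/6-31G(d)//B3LYP-D3(BJ)/def2-SVP in the gas phase.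

Now the reaction energies, on the same geometries. At the level of the optimisation, the step as drawn has a reaction energy of -36.0 kcal/mol in electronic energy between the separate, relaxed molecules of the two sides at B3LYP-D3(BJ)/def2-SVP in the gas phase. The first single point assigns it a reaction energy of -44.8 kcal/mol in electronic energy between the separate, relaxed molecules of the two sides at PBE0-D3(BJ)/def2-SVP//B3LYP-D3(BJ)/def2-SVP in the gas phase. The second brings a reaction energy of -42.4 kcal/mol in electronic energy between the separate, relaxed molecules of the two sides at ωB97X-D/def2-SVP//B3LYP-D3(BJ)/def2-SVP in the gas phase. The third yields a reaction energy of -41.6 kcal/mol in electronic energy between the separate, relaxed molecules of the two sides at M06-2X/6-31G(d)//B3LYP-D3(BJ)/def2-SVP in the gas phase.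

What remains is the size of each shift of the barrier against the level of the optimisation, taken in the same order. For the first single point, going from B3LYP-D3(BJ)/def2-SVP to PBE0-D3(BJ)/def2-SVP//B3LYP-D3(BJ)/def2-SVP, in electronic energy in the gas phase, lowers the barrier, counted from the separated molecules, by 1.3 kcal/mol. For the second, going from B3LYP-D3(BJ)/def2-SVP to ωB97X-D/def2-SVP//B3LYP-D3(BJ)/def2-SVP, in electronic energy in the gas phase, raises the barrier, counted from the separated molecules, by 4.1 kcal/mol. For the third, going from B3LYP-D3(BJ)/def2-SVP to M06-2X/6-31G(d)//B3LYP-D3(BJ)/def2-SVP, in electronic energy in the gas phase, raises the barrier, counted from the separated molecules, by 3.6 kcal/mol.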